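`Cl[C:8]#[N+:5][O-:3].O=C1C=CC(=O)[CH:9]=[C:6]1Cl`

Let us draw the ring of atoms in which the bonds change: O3, N5, C8, C6 and C9, five reacting atoms that form a ring at the saddle point. Three of them come from `Cl[C:8]#[N+:5][O-:3]`, where C8 carries a chlorine and a triple bond to N5, and N5 carries the negatively charged O3. The other two come from `O=C1C=CC(=O)[CH:9]=[C:6]1Cl`, where C6 bears a chlorine, C9 bears a hydrogen, and each of them has a carbonyl carbon as its neighbour.

We read the changes off the drawing. C8-C6 forms. O3-C9 forms. C8-N5 drops to a double bond, and C6-C9 drops to a single bond. What we get is `O=C1C=CC(=O)[C@H:9]2[O:3][N:5]=[C:8](Cl)[C@@:6]12Cl`, a bicycle in which C6 and C9 are shared by the two rings, while the other carbon-carbon double bond of the six-membered ring stays as it was.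

How high is the saddle point above the two molecules, and how does that number depend on the level we name with it? Before we write any energy on the board, the convention: what follows is electronic energy at B3LYP-D3(BJ)/def2-SVP in the gas phase wherever nothing else is named, with each barrier counted from the separated molecules. The geometries were optimised there, and each other level is a single point on those structures. For the climb itself we write down a barrier in electronic energy above the separated molecules at B3LYP-D3(BJ)/def2-SVP in the gas phase that comes to 4.1 kcal/mol. On the product side we note a -38.7 kcal/mol reaction energy in electronic energy between the separate, relaxed molecules of the two sides at B3LYP-D3(BJ)/def2-SVP in the gas phase.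

Now we keep that name and change the basis set: going from B3LYP-D3(BJ)/def2-SVP to B3LYP-D3(BJ)/def2-TZVP//B3LYP-D3(BJ)/def2-SVP, in electronic energy in the gas phase, raises the barrier, counted from the separated molecules, by 3.1 kcal/mol. The entry on the board is then a barrier in electronic energy above the separated molecules at B3LYP-D3(BJ)/def2-TZVP//B3LYP-D3(BJ)/def2-SVP in the gas phase that comes to 7.2 kcal/mol.

Next in our list of names, going from B3LYP-D3(BJ)/def2-SVP to PBE0-D3(BJ)/def2-SVP//B3LYP-D3(BJ)/def2-SVP, in electronic energy in the gas phase, moves the barrier, counted from the separated molecules, by 0.3 kcal/mol, which counts as about the same. The entry there is a barrier in electronic energy above the separated molecules at PBE0-D3(BJ)/def2-SVP//B3LYP-D3(BJ)/def2-SVP in the gas phase that comes to 4.4 kcal/mol.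

Then the third family, one basis set after another. We begin where going from B3LYP-D3(BJ)/def2-SVP to ωB97X-D/def2-SVP//B3LYP-D3(BJ)/def2-SVP, in electronic energy in the gas phase, raises the barrier, counted from the separated molecules, by 5.2 kcal/mol. Beside it, going from B3LYP-D3(BJ)/def2-SVP to ωB97X-D/6-311+G(d,p)//B3LYP-D3(BJ)/def2-SVP, in electronic energy in the gas phase, raises the barrier, counted from the separated molecules, by 5.2 kcal/mol, and the entry for that line is a barrier in electronic energy above the separated molecules at ωB97X-D/6-311+G(d,p)//B3LYP-D3(BJ)/def2-SVP in the gas phase that comes to 9.3 kcal/mol. What remains is one line, and going from B3LYP-D3(BJ)/def2-SVP to ωB97X-D/def2-TZVP//B3LYP-D3(BJ)/def2-SVP, in electronic energy in the gas phase, raises the barrier, counted from the separated molecules, by 8.8 kcal/mol. Outside that comparison, ωB97M-V/def2-TZVP, which benchmarks usually find more accurate, gives this step a reaction energy of -46.3 kcal/mol on the same geometries. ωB97M-V/def2-TZVP also gives this step a barrier of 8.9 kcal/mol, though there it is not clearly the better level.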